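`COC(=O)[C:3](C(C)=O)=[N+:6]=[N-:4].C[C:5]#[C:7]Br`

Five atoms carry every change in this step, and at the saddle point the reacting atoms C3, N6, N4, C7 and C5 form a ring of five. What has to be known of the structures before any energy is asked for? The diazo compound `COC(=O)[C:3](C(C)=O)=[N+:6]=[N-:4]` holds C3 between an ester group and an acetyl group, with N6 and the terminal N4 attached in a row. The alkyne `C[C:5]#[C:7]Br` carries a methyl group on C5 and bromine on C7. In the product `COC(=O)[C@@:3]1(C(C)=O)[N:6]=[N:4][C:7](Br)=[C:5]1C` two bonds are new: C3-C5 forms and N4-C7 forms. The drawn structures also show that C3-N6 drops to a single bond, and the triple bond C5-C7 is drawn as a double bond in the product. C3 ends with four different neighbours, a stereocentre.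

How high is the saddle point above the two molecules, and how does that number depend on the level chosen? A convention must be fixed before any answer: the level is B3LYP-D3(BJ)/def2-SVP in the gas phase and the energies are given in electronic energy, unless something else is named; a barrier is counted from the separated molecules. The saddle point and the minima on both sides were optimised at that level; every other level is a single point on those geometries.

What does each change of level do to the barrier? To begin with the level whose name stands closest to that of the geometries, set against B3LYP-D3(BJ)/def2-SVP, B3LYP/6-31G(d)//B3LYP-D3(BJ)/def2-SVP raises the barrier, counted from the separated molecules, by 7.6 kcal/mol, both in electronic energy in the gas phase. Turning to the next name in the series, set against B3LYP-D3(BJ)/def2-SVP, PBE0-D3(BJ)/def2-SVP//B3LYP-D3(BJ)/def2-SVP moves the barrier, counted from the separated molecules, by 0.4 kcal/mol, which counts as about the same, both in electronic energy in the gas phase. With the triple-zeta basis, set against B3LYP-D3(BJ)/def2-SVP, PBE0-D3(BJ)/def2-TZVP//B3LYP-D3(BJ)/def2-SVP raises the barrier, counted from the separated molecules, by 3.6 kcal/mol, both in electronic energy in the gas phase. Next in the same basis, set against B3LYP-D3(BJ)/def2-SVP, M06-2X/def2-TZVP//B3LYP-D3(BJ)/def2-SVP raises the barrier, counted from the separated molecules, by 9.3 kcal/mol, both in electronic energy in the gas phase. For the remaining level, set against B3LYP-D3(BJ)/def2-SVP, ωB97M-V/def2-TZVP//B3LYP-D3(BJ)/def2-SVP raises the barrier, counted from the separated molecules, by 6.6 kcal/mol, both in electronic energy in the gas phase.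

And the barriers themselves, what do they come to? The starting value is a barrier in electronic energy above the separated molecules at B3LYP-D3(BJ)/def2-SVP in the gas phase that comes to 19.9 kcal/mol. The single point beside it yields a barrier in electronic energy above the separated molecules at B3LYP/6-31G(d)//B3LYP-D3(BJ)/def2-SVP in the gas phase that comes to 27.5 kcal/mol. The calculation then finds a barrier in electronic energy above the separated molecules at PBE0-D3(BJ)/def2-SVP//B3LYP-D3(BJ)/def2-SVP in the gas phase that comes to 20.3 kcal/mol. In the triple-zeta basis there is a barrier in electronic energy above the separated molecules at PBE0-D3(BJ)/def2-TZVP//B3LYP-D3(BJ)/def2-SVP in the gas phase that comes to 23.5 kcal/mol. Then comes a barrier in electronic energy above the separated molecules at M06-2X/def2-TZVP//B3LYP-D3(BJ)/def2-SVP in the gas phase that comes to 29.2 kcal/mol. The series closes with a barrier in electronic energy above the separated molecules at ωB97M-V/def2-TZVP//B3LYP-D3(BJ)/def2-SVP in the gas phase that comes to 26.5 kcal/mol.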